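`C[CH2:9][S:2][S@@:8](C)=[O:1]`

Start with the groups around the reacting atoms. C9 carries a methyl group and two hydrogens, one of them H9, and it is bonded to S2. S2 is bonded to S8, which carries a methyl group and the oxygen O1. The reaction as drawn is `C[CH2:9][S:2][S@@:8](C)=[O:1]>>C[CH:9]=[S:2].C[S:8][OH:1]`. The step drawn here, read from left to right, is a syn elimination of a thiosulfinate over five centres, giving a thiocarbonyl compound and a sulfenic acid. Reading the two sides against each other, the H9-O1 bond forms, while the H9-C9 and S2-S8 bonds break. C9-S2 rises to a double bond, and S8-O1 drops to a single bond. At the transition state the reacting atoms form a ring of five atoms.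

A chemist with only these drawings has to ask what this costs. The forecaster thought the S2-S8 bond would break easily. It reasoned that the hydrogen shift through the five-membered ring would be the costly part. The forecaster argued that this shift would force a bent C9-H9 bond. The methyl group on C9 should make H9 cheaper to remove. For the end of the step, the forecaster reasoned that the new oxygen-hydrogen bond would be strong but that the carbon-sulfur pi bond would be poor. It also reasoned that a pure electronic energy would give no credit for making two molecules. The step should therefore end uphill.

Now for the energies. Barriers are counted from the reactant at its lowest located minimum; unless something else is named they are given in electronic energy, in the gas phase, at ωB97M-V/def2-TZVP//B3LYP-D3(BJ)/def2-SVP. The step has to clear a barrier of 27.9 kcal/mol in electronic energy above the reactant at its lowest located minimum at ωB97M-V/def2-TZVP//B3LYP-D3(BJ)/def2-SVP in the gas phase. The blind forecast of 30.0 kcal/mol for the barrier in electronic energy above the reactant at its lowest located minimum at ωB97M-V/def2-TZVP//B3LYP-D3(BJ)/def2-SVP in the gas phase was 2.1 kcal/mol too high.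

The bare electronic figure is only the first rung. Next comes a barrier of 24.3 kcal/mol in electronic energy with zero-point energy above the reactant at its lowest located minimum at ωB97M-V/def2-TZVP//B3LYP-D3(BJ)/def2-SVP in the gas phase. The following rung is a barrier of 24.1 kcal/mol in enthalpy above the reactant at its lowest located minimum at ωB97M-V/def2-TZVP//B3LYP-D3(BJ)/def2-SVP in the gas phase.

The last rung is the height that goes into a rate equation, with heat and disorder both counted in. The plain treatment gives a barrier of 24.6 kcal/mol in free energy (harmonic, 1 atm) above the reactant at its lowest located minimum at ωB97M-V/def2-TZVP//B3LYP-D3(BJ)/def2-SVP in the gas phase. Changing the standard state gives a barrier of 24.6 kcal/mol in free energy (harmonic, 1 M) above the reactant at its lowest located minimum at ωB97M-V/def2-TZVP//B3LYP-D3(BJ)/def2-SVP in the gas phase. Handling the low modes separately brings a barrier of 24.3 kcal/mol in free energy (low modes after Grimme, 1 atm) above the reactant at its lowest located minimum at ωB97M-V/def2-TZVP//B3LYP-D3(BJ)/def2-SVP in the gas phase. With the other standard state, the figure is a barrier of 24.3 kcal/mol in free energy (low modes after Grimme, 1 M) above the reactant at its lowest located minimum at ωB97M-V/def2-TZVP//B3LYP-D3(BJ)/def2-SVP in the gas phase.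

The count can also start somewhere else. The minimum at the reactant end of the path is a starting point of its own, and from there the calculation has a barrier of 27.3 kcal/mol in electronic energy above the minimum at the reactant end of the path at ωB97M-V/def2-TZVP//B3LYP-D3(BJ)/def2-SVP in the gas phase.

That leaves the question of where the step leads. The calculation has a reaction energy in electronic energy between the minima at the two ends of the path at B3LYP-D3(BJ)/def2-SVP in the gas phase that comes to 7.7 kcal/mol. Beside it stands a reaction energy in electronic energy between the minima at the two ends of the path at ωB97M-V/def2-TZVP//B3LYP-D3(BJ)/def2-SVP in the gas phase that comes to 16.2 kcal/mol. Then comes a reaction energy in electronic energy between the separate, relaxed molecules of the two sides at ωB97M-V/def2-TZVP//B3LYP-D3(BJ)/def2-SVP in the gas phase that comes to 19.9 kcal/mol. The blind forecast of 12.0 kcal/mol for the reaction energy in electronic energy between the separate, relaxed molecules of the two sides at ωB97M-V/def2-TZVP//B3LYP-D3(BJ)/def2-SVP in the gas phase was 7.9 kcal/mol too low.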